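I start with what is drawn: `C[Si](C)(C)C/[N:8]=[CH:7]/[N:1](C)[C:6](C)=O>>C[Si](C)(C)C[N:8]([C:6](C)=O)/[CH:7]=[N:1]/C`. On the left, N1 carries a methyl group and the acetyl carbon C6, and C6 also carries a methyl group and the carbonyl oxygen. C7 bears one hydrogen and stands between N1 and N8. N8 carries the trimethylsilylmethyl group. On the right, C6 sits on N8, and N1 has its methyl group and C7.

Now I commit to the bond changes. C6-N8 forms. C6-N1 breaks. N1-C7 rises to a double bond, and C7-N8 drops to a single bond. The acetyl group has moved from one nitrogen to the other, and the other two groups stay where they were. The step drawn here, read from left to right, is a 1,3-shift of an acyl group between the two nitrogens of an amidine.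

Two questions are open. How high is the barrier for this move? How far does that number differ from one level of theory to the next?

I fix the structures before any energy. The saddle point and the minima on both sides were optimised at B3LYP-D3(BJ)/def2-SVP, and each other level below is a single point on those structures. Unless something else is named, an energy here is an electronic energy at B3LYP-D3(BJ)/def2-SVP in the gas phase, and a barrier is counted from the reactant at its lowest located minimum.

I take the geometry's own level as my reference. The step faces a barrier of 37.6 kcal/mol in electronic energy above the reactant at its lowest located minimum at B3LYP-D3(BJ)/def2-SVP in the gas phase. For the whole step I note a reaction energy of -0.6 kcal/mol in electronic energy between the separate, relaxed molecules of the two sides at B3LYP-D3(BJ)/def2-SVP in the gas phase.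

Next I keep the functional and change the basis set. The step now faces a barrier of 38.2 kcal/mol in electronic energy above the reactant at its lowest located minimum at B3LYP-D3(BJ)/6-31G(d)//B3LYP-D3(BJ)/def2-SVP in the gas phase. For the whole step I note a reaction energy of -0.7 kcal/mol in electronic energy between the separate, relaxed molecules of the two sides at B3LYP-D3(BJ)/6-31G(d)//B3LYP-D3(BJ)/def2-SVP in the gas phase. Going from B3LYP-D3(BJ)/def2-SVP to B3LYP-D3(BJ)/6-31G(d)//B3LYP-D3(BJ)/def2-SVP, in electronic energy in the gas phase, moves the barrier, counted from the reactant at its lowest located minimum, by 0.7 kcal/mol, which counts as about the same.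

Now I change functional and basis set in one go. The calculation gives a barrier of 37.3 kcal/mol in electronic energy above the reactant at its lowest located minimum at PBE0-D3(BJ)/def2-TZVP//B3LYP-D3(BJ)/def2-SVP in the gas phase. The two sides stand apart by a reaction energy of -0.3 kcal/mol in electronic energy between the separate, relaxed molecules of the two sides at PBE0-D3(BJ)/def2-TZVP//B3LYP-D3(BJ)/def2-SVP in the gas phase. Going from B3LYP-D3(BJ)/def2-SVP to PBE0-D3(BJ)/def2-TZVP//B3LYP-D3(BJ)/def2-SVP, in electronic energy in the gas phase, moves the barrier, counted from the reactant at its lowest located minimum, by 0.3 kcal/mol, which counts as about the same.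

One level remains, with another functional on that triple-zeta basis set. Here I write down a barrier of 39.2 kcal/mol in electronic energy above the reactant at its lowest located minimum at ωB97M-V/def2-TZVP//B3LYP-D3(BJ)/def2-SVP in the gas phase. The two sides come with a reaction energy of -0.5 kcal/mol in electronic energy between the separate, relaxed molecules of the two sides at ωB97M-V/def2-TZVP//B3LYP-D3(BJ)/def2-SVP in the gas phase. Going from B3LYP-D3(BJ)/def2-SVP to ωB97M-V/def2-TZVP//B3LYP-D3(BJ)/def2-SVP, in electronic energy in the gas phase, raises the barrier, counted from the reactant at its lowest located minimum, by 1.7 kcal/mol.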